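On the board we have one bond to make and one bond to break: in `CS[C:8](=[S:1])[O:4][c:3]1ccc(-c2cccnc2)cc1>>CS[C:8]([S:1][c:3]1ccc(-c2cccnc2)cc1)=[O:4]`, C3-S1 is the bond to make and C3-O4 is the bond to break. The step drawn here, read from left to right, is a 1,3 shift of an aryl group from oxygen to sulfur in O-aryl thiono compounds.

Let us take our time over the drawing. C3 is a carbon of a benzene ring, and the ring carbon across from it carries a pyridine ring. Both rings are six-membered, and the pyridine ring holds one nitrogen. We see these two rings drawn alike on both sides of the arrow. Left and right hold the same atoms, no hydrogen moves, and neither side carries a formal charge.

Now the middle of the molecule. C8 has three neighbours on both sides of the arrow: S1, O4 and a second sulfur that bears a methyl group. On the left, O4 links C3 to C8, and S1 is double-bonded to C8. On the right, S1 links C3 to C8, and O4 is double-bonded to C8. So O4-C8 rises to a double bond and C8-S1 drops to a single bond.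

We need our conventions on the board too. For the energies we write up, the level is B3LYP-D3(BJ)/def2-SVP in the gas phase, the energies are given in electronic energy and a barrier is counted from the minimum at the reactant end of the path, unless something else is named. Throughout, bond orders are Wiberg bond orders in the IAO basis and charges are IAO charges.

We now walk along the path from the reactant end. Where does the transition state lie? 48% of the stretch of the path in which the bonds change lies before the transition state.

Let us look at C3 and its two partners, S1 and O4, at that place on the path: 48% of the way along the stretch of the path in which the bonds change, the electronic energy at B3LYP-D3(BJ)/def2-SVP in the gas phase lies 39.9 kcal/mol above the minimum at the reactant end of the path; C3-S1 measures 2.30 Å (bond order 0.53), C3-O4 measures 1.86 Å (0.43).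

How high is this climb? The calculation gives a barrier of 39.9 kcal/mol in electronic energy above the minimum at the reactant end of the path at B3LYP-D3(BJ)/def2-SVP in the gas phase, and beside it stands a barrier of 41.5 kcal/mol in electronic energy above the minimum at the reactant end of the path at ωB97M-V/def2-TZVP//B3LYP-D3(BJ)/def2-SVP in the gas phase.

How far have the bond changes come at the transition state? Judged by how far the bond changes have come at the transition state, 53% on average (under 40% early, over 60% late), the transition state is central; the per cent of the stretch says where it lies on the way, which is another measure. Along the path the bonds change in one stage.

Then we go back to C3, S1 and O4 once again: 75% of the way along the stretch of the path in which the bonds change, the electronic energy at B3LYP-D3(BJ)/def2-SVP in the gas phase lies 28.1 kcal/mol above the minimum at the reactant end of the path; C3-S1 measures 2.13 Å (bond order 0.85), C3-O4 measures 2.11 Å (0.11).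

At 75% of that stretch the path is not yet at its end: the energy there lies 41.6 kcal/mol above the minimum at the product end of the path. The step has a reaction energy that comes to -13.5 kcal/mol in electronic energy between the minima at the two ends of the path at B3LYP-D3(BJ)/def2-SVP in the gas phase.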